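What happens, bond by bond, when two molecules of this sulfur-bearing ketene join, and what barrier does that step have?

Look at the groups on the reacting atoms in `CS[CH:1]=[C:4]=O.CS[CH:8]=[C:9]=O>>CS[C@@H:1]1[C:4](=O)[C@H:8](SC)[C:9]1=O`: each molecule has a methylthio group on one carbon of its carbon-carbon double bond, and that carbon also bears one hydrogen. As drawn, from left to right, this step is a [2+2] cycloaddition of two ketenes to a cyclobutane-1,3-dione.

Both starting molecules are the same compound, `CSC=C=O`, and the labels keep them apart. In one molecule, C1 bears the sulfur and the hydrogen and is double-bonded to C4. C4 has no hydrogen and no sulfur: it has one double bond to C1 and another to oxygen. The other molecule is built in the same way, with C8 bearing sulfur and hydrogen and C9 bearing the oxygen.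

Two bonds form, and each joins one molecule to the other. C1-C9 forms between sulfur-bearing C1 and oxygen-bearing C9. C4-C8 forms the other way round, between oxygen-bearing C4 and sulfur-bearing C8. Inside each molecule, one carbon-carbon double bond is affected: C1-C4 drops to a single bond, and C8-C9 drops to a single bond. No bond to sulfur, hydrogen or oxygen changes as drawn.

What is new in the product, `CS[C@H:1]1[C:9](=O)[C@@H:8](SC)[C:4]1=O`, is a four-membered ring of carbons in which sulfur-bearing carbons and carbonyl carbons alternate. C1 and C8 each bear a methylthio group and a hydrogen and are drawn as stereocentres, while C4 and C9 are ketone carbons, each with two ring bonds.

B3LYP-D3(BJ)/def2-SVP, gas phase, for energies, geometries and harmonic frequencies alike; in this class two molecules meet at the saddle point, and both barriers count from the separated molecules. The energy that vibrations keep at absolute zero, the zero-point energy, differs between starting point and saddle point: that difference is added. In electronic energy 12.5 kcal/mol, with zero-point energy 13.5 kcal/mol: this reaction's correction comes to +1.0 kcal/mol. In the 99 reactions counted for this class the median correction is +1.2 kcal/mol, four in five from +0.7 kcal/mol to +1.7 kcal/mol. Among these reactions a correction of +1.2 kcal/mol brought the electronic barrier to the one with zero-point energy, within a margin of 0.5 kcal/mol, in at least four cases in five. This reaction's own sum, 13.7 kcal/mol, misses the computed 13.5 kcal/mol by 0.2 kcal/mol: inside the margin.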